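Methanol, `[CH3:6][OH:3]`, has a hydroxyl group and three hydrogens on its single carbon: C6 bears O3, O3 bears H3, and H6 is one of the hydrogens on C6. The imine `C/[N:2]=[CH:7]/CC1OCCO1` has a methyl group on N2. C7, the other end of the carbon-nitrogen double bond, carries one hydrogen and a methylene group. That methylene group is attached to a dioxolane, a five-membered ring, at the ring carbon that stands between the two ring oxygens. The reaction as drawn is `[CH3:6][OH:3].C/[N:2]=[CH:7]/CC1OCCO1>>[CH2:6]=[O:3].C[NH:2][CH2:7]CC1OCCO1`. As drawn, from left to right, this step is an uncatalysed transfer of two hydrogens from an alcohol to an imine.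

The product side holds formaldehyde, `[CH2:6]=[O:3]`, and the amine `C[NH:2][CH2:7]CC1OCCO1`. H6 passes from C6 to C7: the H6-C6 bond breaks and the H6-C7 bond forms. H3 passes from O3 to N2: the O3-H3 bond breaks and the H3-N2 bond forms. C6-O3 rises to a double bond, and C7-N2 drops to a single bond. In formaldehyde, C6 bears two hydrogens and O3 bears none. In the amine, N2 bears the former H3, the methyl group and C7. C7 has become a methylene carbon that bears the former H6 and one further hydrogen, bonded to N2 and to the methylene group on the ring.

The energies are electronic, in the gas phase; both levels are run on one set of geometries, from B3LYP-D3(BJ)/def2-SVP; each reaction energy is taken between the separate, relaxed molecules of the two sides. At M06-2X/def2-TZVP this step's reaction energy is 1.9 kcal/mol; at ωB97M-V/def2-TZVP it is 0.7 kcal/mol: the reaction energy shifts by -1.2 kcal/mol. For this class (168 counted steps), the median shift is -1.2 kcal/mol and eight of ten fall between -1.6 kcal/mol and -0.9 kcal/mol; this step is among those counted and lies inside that span. On a further step of the class, take 1.2 kcal/mol off its reaction energy at M06-2X/def2-TZVP to estimate the one at ωB97M-V/def2-TZVP, allowing 0.4 kcal/mol, as far as that span reaches from the median; the margin is on the shift between the two levels alone, not on how accurate either level is. Worked on this step, 1.9 kcal/mol less 1.2 kcal/mol makes 0.7 kcal/mol: the value at ωB97M-V/def2-TZVP, to the tenth.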